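`F[C:1][F:9].COC(=O)O[C:6]#[C:7]c1ccccc1>>COC(=O)O[C:6]1=[C:7](c2ccccc2)[C:1]1(F)[F:9]`

`[F:9][C:1][F:5].O=[N+]([O-])c1ccc([C:6]#[C:7]c2ccccc2)cc1>>O=[N+]([O-])c1ccc([C:6]2=[C:7](c3ccccc3)[C:1]2([F:9])[F:5])cc1`

One class holds both reactions shown: taken from left to right as drawn, either one is an addition of a singlet carbene to an alkyne (a cyclopropene forms).

One group differs between the two structures, and it stands on C6 in the alkyne and in the ring alike, directly on an atom whose bonds change. The left-hand side of each reaction holds two molecules. One is the carbene: a carbon, C1, carrying two fluorine atoms and nothing else. The other is the alkyne, with C6 and C7 joined by a triple bond and a phenyl ring on C7. The right-hand side of each reaction holds one molecule, a cyclopropene, and its ring has three carbons. For both members, the right-hand side has two bonds that the left-hand side lacks, C1-C6 and C1-C7, and each is a new bond to the carbene carbon. The bond C6-C7 is triple on the left and double on the right. No bond between two atoms is gone altogether. In the methoxycarbonyloxy member, an oxygen atom is what is bound to C6; that oxygen carries a carbonyl carbon, and the carbonyl carbon carries a methoxy group. In the 4-nitrophenyl member, a carbon of a benzene ring is what is bound to C6, and the nitro group stands at the opposite end of that ring, away from the atoms whose bonds change.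

Lower means further towards the negative; at 1.0 kcal/mol or less apart, two reaction energies are too close to call; one definition serves both members: right-hand side less left-hand side, taken between the separate, relaxed molecules of the two sides; structures are not part of the comparison: reactants and products are those optimised at B3LYP-D3(BJ)/def2-SVP for both levels; the reaction energies compared are electronic ones, for the gas phase.

For the reaction energy at M06-2X/def2-TZVP the calculation returns -62.1 kcal/mol for the methoxycarbonyloxy member and -53.3 kcal/mol for the 4-nitrophenyl member: a difference of 8.8 kcal/mol, and the methoxycarbonyloxy member lies lower.

At ωB97M-V/def2-TZVP, -59.8 kcal/mol is computed as the reaction energy of the methoxycarbonyloxy member, -50.9 kcal/mol as that of the 4-nitrophenyl member: the methoxycarbonyloxy member is lower in reaction energy by 8.9 kcal/mol.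

The 4-nitrophenyl member's reaction energy less the methoxycarbonyloxy member's equals the energy of an exchange on paper, in which the 4-nitrophenyl member's reaction runs forwards and the methoxycarbonyloxy member's backwards.

As the level changes, the methoxycarbonyloxy member's reaction energy shifts by +2.3 kcal/mol, the 4-nitrophenyl member's by +2.4 kcal/mol; the difference between the two changes by 0.1 kcal/mol, from +8.8 kcal/mol to +8.9 kcal/mol.

Within the class (177 counted pairs from 135 reactions), signs aside, the median is 2.7 kcal/mol for a reaction energy's shift and 0.1 kcal/mol for a difference's change, and 0.3 kcal/mol bounds the change in eight pairs out of ten; a lower member is named at M06-2X/def2-TZVP in 66 pairs; at ωB97M-V/def2-TZVP that member stays lower in 60, gives way in none, and the call is too close in 6; this pair was itself counted.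

In the case of one more pair from this class, the difference at M06-2X/def2-TZVP is kept as the estimate at ωB97M-V/def2-TZVP, with 0.3 kcal/mol either way covering eight cases out of ten; the ranking is kept in 60 of 66 ranked pairs; the 0.1 kcal/mol of a difference compares with 2.7 kcal/mol for a reaction energy on its own: at least double; whether either level is right in itself, these counts do not say.

Carried over unchanged, this pair's difference would be off by 0.1 kcal/mol, within the 0.3 kcal/mol allowed; the ranking is the same both times: the methoxycarbonyloxy member lies lower at M06-2X/def2-TZVP and at ωB97M-V/def2-TZVP.

How often such an estimate holds was counted on some computed cases of the class; for further cases it may hold less often.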